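What is the barrier of the step `c1cccc(Cn2cc(c3cc(OC)c[n:4]c32)CN(C)C)c1.c1c(ccc([CH2:7][Br:1])c1)F>>c1ccc(Cn2cc(CN(C)C)c3cc(c[n+:4]([CH2:7]c4ccc(F)cc4)c32)OC)cc1.[Br-:1]`, and how many different numbers can that word stand for?

The bond N4-C7 forms and the bond C7-Br1 breaks. N4 is the nitrogen of the six-membered ring of the substrate, the ring that bears the methoxy group, and in the reactant it carries no formal charge. C7 is the methylene carbon of the fluorobenzyl bromide, bonded to Br1 and to the fluorinated benzene ring. In the product N4 is bonded to C7 and bears a formal positive charge, and Br1 stands alone as bromide. As drawn, the step is an SN2 attack on an alkyl halide by a pyridine-type nitrogen.

Three questions are open. How high does the saddle point stand? What happens to that height when the kind of energy changes? And what happens when the count begins from another zero?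

For the height, barriers count from the separated molecules, in gas-phase electronic energy, unless said otherwise. The origin of energies and structures is a neural network potential, OrbMol v2. In this convention the step has a 20.1 kcal/mol barrier, in electronic energy, above the isolated molecules. The path started from a single initial conformer.

The kind of energy comes next: beside bare electronic energy stands free energy, with its low modes treated after Grimme. In that treatment the entropy of each vibration lies between that of a harmonic oscillator and that of a free rotor, the softer vibrations lying closer to the rotor, while zero-point energy and enthalpy stay harmonic. For the same saddle point the free energy gives a 35.7 kcal/mol barrier, in free energy (1 atm, 298 K, low modes treated after Grimme), above the separate molecules. Free energy instead of electronic energy lifts the barrier from the separate molecules by 15.6 kcal/mol.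

From where is the barrier counted? The separated molecules are one zero, and the two partners bound to each other are the other. The other zero gives a 30.4 kcal/mol barrier, in electronic energy, above the two partners' complex. Counting from the complex of the two partners instead of the isolated molecules puts 10.3 kcal/mol on the electronic barrier. In free energy the same zero gives a 31.9 kcal/mol barrier, in free energy, above the complex of the two partners. The potential aims to copy ωB97M-V in def2-TZVPD.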